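The forecaster could see the structures and nothing computed. The reactant `O=[C:1]1[CH2:4][CH:2]=[CH:7][C@@H:5](c2ccccn2)[O:3]1` is a six-membered ring that holds one oxygen, a carbonyl group and a carbon-carbon double bond, and it carries a pyridine ring. The drawing puts that pyridine ring on C5, next to the ring oxygen O3. C2 and C7 share the ring's double bond, and the methylene C4 joins C2 to the carbonyl carbon C1. The list of changing bonds was in view as well: C4-C1 and C5-O3 break, leaving `O=C=O` and the diene `C=C/C=C\c1ccccn1`. Every number stayed out of sight: how high the barrier stands, how long the two bonds become at the transition state, and where along the path that saddle lies.

As drawn, from left to right, this step is a retro-hetero-Diels-Alder loss of carbon dioxide from a 3,6-dihydro-2-pyranone to a diene.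

Which of the two bonds should give way more readily? The forecaster reasoned that the two bonds were not equivalent. It expected the pyridyl group to delocalize any partial radical or positive character at C5 as the carbon-oxygen bond stretched. The forecaster thought the plain methylene at C4 would have no such help. It expected C5-O3 to be stretched substantially further at the transition state than C4-C1. The forecaster pictured C4-C1 at a moderate extension, midway to cleavage.

Where would that saddle lie? The forecaster judged that it would sit roughly midway along the overall coordinate. It argued that the pull of forming carbon dioxide would draw the saddle toward the reactant side, and that the need to break two bonds would keep it from being early.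

And what would the climb cost? The forecaster reasoned that the barrier had to pay for two strong bonds with only partial compensation at the saddle. It expected the pyridyl help at C5 and the gain of conjugation to trim that cost somewhat.

Now the calculation, beginning with the energy. For every figure of that kind, barriers are counted from the reactant at its lowest located minimum; unless something else is named they are given in electronic energy with zero-point energy, in the gas phase, at ωB97M-V/def2-TZVP//B3LYP-D3(BJ)/def2-SVP. The ascent to the saddle comes out as a barrier of 46.4 kcal/mol in electronic energy with zero-point energy above the reactant at its lowest located minimum at ωB97M-V/def2-TZVP//B3LYP-D3(BJ)/def2-SVP in the gas phase. The blind forecast of 37.0 kcal/mol for the barrier in electronic energy with zero-point energy above the reactant at its lowest located minimum at ωB97M-V/def2-TZVP//B3LYP-D3(BJ)/def2-SVP in the gas phase lies 9.4 kcal/mol under the calculated value.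

Is this point a genuine saddle? The optimised structure has a single imaginary frequency of 516i cm-1.

What has to be known next is the geometry of each breaking bond. For the carbon-carbon bond, the calculation places C4-C1 at 1.52 Å at the reactant end of the path and C4-C1 at 1.75 Å at the transition state. The forecast of 2.05 Å for C4-C1 is 0.30 Å longer than the calculated value. Now the carbon-oxygen bond, where the computed structures show C5-O3 at 1.43 Å at the reactant end of the path and C5-O3 at 2.26 Å at the transition state. The forecast of 2.35 Å for C5-O3 is 0.09 Å longer than the calculated value and counts as a hit.

How far has each bond come? Here charges are IAO charges and bond orders are Wiberg bond orders in the IAO basis, at B3LYP-D3(BJ)/def2-SVP. The breaking pair stands at C4-C1 with a bond order of 0.64 at the transition state and C5-O3 with a bond order of 0.23. Elsewhere in the ring, the same structure has C4-C2 with a bond order of 1.27, C7-C5 with a bond order of 1.42 and O3-C1 with a bond order of 1.50. C4-C1 has covered 34% of the way to its product bond order, and C5-O3 has covered 75% of the way to its product bond order. On average the two breaking bonds stand at 55% of their change in bond order. The blind forecast that the transition state would be central holds: this is a central transition state.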